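Bonds to make and break, read off `C[C:9](=[O:4])[N-:7][N+:1]#[C:5]c1cccc(F)c1>>C[c:9]1[o:4][c:5](-c2cccc(F)c2)[n:1][n:7]1`: C5-O4 is the one new bond, and nothing breaks outright. C9-O4, drawn double on the left, and C5-N1, drawn triple on the left, end as ring bonds on the right, and N7-C9 gains double-bond character. On the left, N7 carries a negative formal charge and N1 a positive one. The right side carries no formal charges. The fluorophenyl group stays on C5 and the methyl group stays on C9. The product `Cc1nnc(-c2cccc(F)c2)o1` has a five-membered ring.

The step drawn here, read from left to right, is a ring closure of an N-acyl nitrile imine to a 1,3,4-oxadiazole.

Open questions for later me. How high is the climb to the saddle point? How much does that number move with the kind of energy, the level and the medium?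

Unless something else is named, an energy here is an electronic energy at ωB97M-V/def2-TZVP on geometries from B3LYP-D3(BJ)/def2-SVP in the gas phase, and a barrier is counted from the reactant at its lowest located minimum. The ring closure then has a 4.4 kcal/mol barrier in electronic energy above the reactant at its lowest located minimum at ωB97M-V/def2-TZVP//B3LYP-D3(BJ)/def2-SVP in the gas phase.

Now up the ladder of energy kinds, keeping the saddle point and the minima. Zero-point energy comes in, and the step has a 4.2 kcal/mol barrier in electronic energy with zero-point energy above the reactant at its lowest located minimum at ωB97M-V/def2-TZVP//B3LYP-D3(BJ)/def2-SVP in the gas phase. Next is enthalpy, where the step has a 3.5 kcal/mol barrier in enthalpy above the reactant at its lowest located minimum at ωB97M-V/def2-TZVP//B3LYP-D3(BJ)/def2-SVP in the gas phase. Then comes free energy, with a 5.9 kcal/mol barrier in free energy (harmonic, 1 atm) above the reactant at its lowest located minimum at ωB97M-V/def2-TZVP//B3LYP-D3(BJ)/def2-SVP in the gas phase. The shift can also be read on the geometry's own level: going from electronic energy to free energy (harmonic, 1 atm) at B3LYP-D3(BJ)/def2-SVP in the gas phase raises the barrier, counted from the reactant at its lowest located minimum, by 1.5 kcal/mol.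

The treatment of low modes after Grimme gives each vibration an entropy between that of a harmonic oscillator and that of a free rotor, closer to the rotor the softer the vibration, while zero-point energy and enthalpy stay harmonic. With that treatment the step has a 5.1 kcal/mol barrier in free energy (low modes after Grimme, 1 atm) above the reactant at its lowest located minimum at ωB97M-V/def2-TZVP//B3LYP-D3(BJ)/def2-SVP in the gas phase. On the geometry's own level, going from electronic energy to free energy (low modes after Grimme, 1 atm) at B3LYP-D3(BJ)/def2-SVP in the gas phase moves the barrier, counted from the reactant at its lowest located minimum, by 0.7 kcal/mol, which counts as about the same.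

The standard state comes last among the kinds. The harmonic route now gives a 5.9 kcal/mol barrier in free energy (harmonic, 1 M) above the reactant at its lowest located minimum at ωB97M-V/def2-TZVP//B3LYP-D3(BJ)/def2-SVP in the gas phase. The route with treated low modes gives a 5.1 kcal/mol barrier in free energy (low modes after Grimme, 1 M) above the reactant at its lowest located minimum at ωB97M-V/def2-TZVP//B3LYP-D3(BJ)/def2-SVP in the gas phase.

Back to plain electronic energy, to look at the level. Geometries stay put for this comparison, and the barrier in electronic energy above the reactant at its lowest located minimum in the gas phase, always with the saddle point and the minima on both sides as optimised at B3LYP-D3(BJ)/def2-SVP, comes to 6.0 kcal/mol at B3LYP-D3(BJ)/def2-SVP, 5.2 kcal/mol at B3LYP/6-31G(d), 5.8 kcal/mol at B3LYP-D3(BJ)/def2-TZVP, 7.1 kcal/mol at M06-2X/6-311+G(d,p) and 4.4 kcal/mol at ωB97M-V/def2-TZVP. Each one can be set against the geometry's own level. For the Minnesota functional, going from B3LYP-D3(BJ)/def2-SVP to M06-2X/6-311+G(d,p)//B3LYP-D3(BJ)/def2-SVP, in electronic energy in the gas phase, raises the barrier, counted from the reactant at its lowest located minimum, by 1.1 kcal/mol. For the bigger basis on the same functional, going from B3LYP-D3(BJ)/def2-SVP to B3LYP-D3(BJ)/def2-TZVP//B3LYP-D3(BJ)/def2-SVP, in electronic energy in the gas phase, moves the barrier, counted from the reactant at its lowest located minimum, by 0.2 kcal/mol, which counts as about the same. For the older pairing, going from B3LYP-D3(BJ)/def2-SVP to B3LYP/6-31G(d)//B3LYP-D3(BJ)/def2-SVP, in electronic energy in the gas phase, moves the barrier, counted from the reactant at its lowest located minimum, by 0.8 kcal/mol, which counts as about the same.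

Solvent goes on the list last, with two continuum models for each of two solvents. Acetonitrile comes up with the first model: going from the gas phase to a conductor-like polarizable continuum model of acetonitrile at B3LYP-D3(BJ)/def2-SVP, in electronic energy, raises the barrier, counted from the reactant at its lowest located minimum, by 1.2 kcal/mol. Its second model gives this: going from the gas phase to the SMD (solvation model based on density) continuum model of acetonitrile at B3LYP-D3(BJ)/def2-SVP, in electronic energy, raises the barrier, counted from the reactant at its lowest located minimum, by 1.4 kcal/mol. Toluene gets the same pair of treatments: going from the gas phase to a conductor-like polarizable continuum model of toluene at B3LYP-D3(BJ)/def2-SVP, in electronic energy, moves the barrier, counted from the reactant at its lowest located minimum, by 0.7 kcal/mol, which counts as about the same. With the second model, going from the gas phase to the SMD (solvation model based on density) continuum model of toluene at B3LYP-D3(BJ)/def2-SVP, in electronic energy, raises the barrier, counted from the reactant at its lowest located minimum, by 1.3 kcal/mol.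

Where does the step lead? The ring closure has a reaction energy in electronic energy between the minima at the two ends of the path at B3LYP-D3(BJ)/def2-SVP in the gas phase that comes to -33.7 kcal/mol. The same path has a reaction energy in electronic energy between the minima at the two ends of the path at ωB97M-V/def2-TZVP//B3LYP-D3(BJ)/def2-SVP in the gas phase that comes to -42.7 kcal/mol.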